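`N#Cc1cccc([C@H:3]2[CH:1]=[CH:7][CH2:5][CH:6]=[CH:8]2)c1`

On C3 of the reactant sit H3 and an aryl ring that carries a cyano group meta to the bond to C3. On C5, across the six-membered ring from C3, sit H5 and one further hydrogen, and this carbon is a methylene group. Between these two carbons the ring holds the double bonds C1-C7 and C6-C8.

The reaction as drawn is `N#Cc1cccc([C@H:3]2[CH:1]=[CH:7][CH2:5][CH:6]=[CH:8]2)c1>>N#Cc1cccc(-[c:3]2[cH:1][cH:7][cH:5][cH:6][cH:8]2)c1.[H][H]`.

The step drawn here, read from left to right, is a loss of dihydrogen from a cyclohexa-1,4-diene to an arene.

What is joined to what in the reacting ring? Read around from C3, the ring runs through C1, C7, C5, C6 and C8, and closes back on C3. C3 and C5 are its two saturated carbons. C3 is bonded to the alkene carbons C1 and C8, and C5 to the alkene carbons C7 and C6. The cyanophenyl ring holds no reacting atom, and the cyano group stands unchanged on both sides of the arrow.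

Which bonds to hydrogen change? Two break and one forms. C3-H3 breaks at the carbon that bears the aryl ring, and C5-H5 breaks at the methylene carbon. H3-H5 forms between the two hydrogens that leave, one from each saturated carbon.

What happens to the bonds of the six-membered ring? C3-C1, C3-C8, C7-C5 and C5-C6, drawn single in the reactant, gain double-bond character. C1-C7 and C6-C8, drawn double in the reactant, give up double-bond character.

What is new in the product? The organic product is `N#Cc1cccc(-[c:3]2[cH:1][cH:7][cH:5][cH:6][cH:8]2)c1`, in which the six carbons carry a second arene ring, bonded to the cyanophenyl ring through C3. C3 now bears the aryl ring and no hydrogen, and C5 bears a single hydrogen. Beside it stands a free molecule of dihydrogen.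

Counted from the reactant at its lowest located minimum; in this class one molecule passes through the saddle point; all at B3LYP-D3(BJ)/def2-SVP, geometries and harmonic frequencies too, as an ideal gas at 298.15 K and 1 atm.

The Gibbs free energy of activation is the electronic barrier plus the changes in zero-point energy and thermal enthalpy, plus the entropy term, which is minus the temperature times the change in entropy.

A correction of -4.0 kcal/mol leads from 45.6 kcal/mol in electronic energy to 41.6 kcal/mol in free energy.

74 reactions of the class are counted: their median correction is -4.0 kcal/mol, and four of five run from -4.3 kcal/mol to -3.5 kcal/mol; here it lies inside that range.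

What to try on a further reaction of the class: take off 4.0 kcal/mol, allow a margin of 0.5 kcal/mol; at least four cases in five stayed inside that.

45.6 kcal/mol less 4.0 kcal/mol leaves 41.6 kcal/mol; computed: 41.6 kcal/mol; the gap, 0.0 kcal/mol, lies inside the margin.

How often such an estimate holds was counted on some computed cases of the class; for further cases it may hold less often.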